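What sits at the reacting atoms? Look at the left side, at `CC(=O)[C:3]#[N+:1][S-:2]`: an acetyl group stands on C3, and the formal charges lie on N1, which is positive, and on S2, which is negative. Now the partner, `CO[C@@H](C)[CH:4]=[O:7]`: C4 is an aldehyde carbon with O7 as its carbonyl oxygen, and next to C4 stands a stereocentre that bears a methoxy group and a methyl group. On the right side there is one molecule, `CO[C@@H](C)[C@@H:4]1[S:2][N:1]=[C:3](C(C)=O)[O:7]1`. As drawn, from left to right, this step is a 1,3-dipolar cycloaddition of a nitrile sulfide to a carbonyl group. Which atoms take up the new bonds? In the nitrile sulfide they are C3 and S2, the two ends of the chain of three atoms C3, N1 and S2. In the aldehyde they are O7 and C4, the two atoms of the carbonyl group. Two bonds form: C3-O7 joins the carbon end of the chain to the carbonyl oxygen, and S2-C4 joins the sulfur end to the carbonyl carbon. And what is gone? C3-N1, drawn as a triple bond on the left, is drawn as a double bond on the right, and O7-C4 drops to a single bond. The product holds a five-membered ring and is drawn with no formal charges. C4 is a new stereocentre, with its configuration as drawn in the product.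
In this class two molecules become one; a reaction energy here is the product side's energy less the reactant side's, taken between the separate, relaxed molecules of the two sides; geometries, harmonic frequencies and energies are all computed at B3LYP-D3(BJ)/def2-SVP in the gas phase; 298.15 K, every species an ideal gas at 1 atm. The correction of this step is +18.5 kcal/mol: its reaction energy is -37.8 kcal/mol in electronic energy and -19.3 kcal/mol in free energy. Two molecules end as one, so free motion has turned into vibration: the entropy term alone comes to +15.6 kcal/mol; beside the entropy term stands +2.9 kcal/mol of zero-point energy and thermal enthalpy. Over 22,021 computed steps of every class in which two molecules become one (up to 28 non-hydrogen atoms), the corrections have their median at +18.1 kcal/mol; +16.1 kcal/mol to +19.7 kcal/mol holds four in five; so a step of no known class is estimated by its electronic reaction energy plus 18.1 kcal/mol, with 2.0 kcal/mol as the margin. The margin is too narrow for some kinds of joining, though, whose correction is only about 15 kcal/mol. +17.1 kcal/mol is the median correction of 63 counted steps of this one class; four in five of them lie from +15.7 kcal/mol to +18.1 kcal/mol; this step's own correction lies over that range. With the class known, add 17.1 kcal/mol to a further step's electronic reaction energy to get the one in free energy, with a margin of 1.4 kcal/mol, that range's farthest reach from its median; what the margin covers is the correction's spread, not the error of a reaction energy. Worked on this step, the rule by the count of molecules gives -19.7 kcal/mol; computed: -19.3 kcal/mol; 0.4 kcal/mol apart, inside the count's margin of 2.0 kcal/mol. With the class known, -37.8 kcal/mol plus 17.1 kcal/mol comes to -20.7 kcal/mol, which leaves 1.4 kcal/mol to the computed -19.3 kcal/mol, inside the class's margin of 1.4 kcal/mol; the nearer estimate is the coarser one; a step beyond the end of the class's range that lies nearer the median can still lie inside the class's margin, which is that range's longer side. On the same geometries the more reliable ωB97M-V/def2-TZVP gives this step an electronic reaction energy of -45.8 kcal/mol.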